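`CO[B:6](OC)[CH2:3][C:7]#[CH:5].[CH2:8]=[O:2]`

The ring of atoms in which the bonds change runs through B6, C3, C7 and C5 of one molecule and C8 and O2 of the other: `CO[B:6](OC)[CH2:3][C:7]#[CH:5].[CH2:8]=[O:2]>>CO[B:6](OC)[O:2][CH2:8][CH:5]=[C:7]=[CH2:3]`. The step drawn here, read from left to right, is a propargylboration of an aldehyde, in which the far end of the triple bond takes the carbonyl carbon over a ring of six. The first molecule on the reactant side, `[CH:5]#[C:7][CH2:3][B:6](OC)OC`, is the dimethyl ester of propargylboronic acid. Its methylene carbon C3 stands between boron B6 and the carbon-carbon triple bond C5-C7, and C5 is the terminal alkyne carbon, bearing one hydrogen. Boron B6 bears two methoxy groups beside C3. The second molecule, `[CH2:8]=[O:2]`, is formaldehyde, with two hydrogens on its carbonyl carbon C8 and with O2 as its oxygen. The product side holds one molecule, `[CH2:3]=[C:7]=[CH:5][CH2:8][O:2][B:6](OC)OC`, a borate ester with three oxygens on boron: two from the methoxy groups and O2, which links B6 to a chain of four carbons ending in an allene. The new bonds are C5-C8, which joins the two carbon frameworks, and B6-O2, which joins boron to the former carbonyl oxygen. C3-B6 breaks, and C3 becomes the methylene end of the allene. C7-C3 rises to a double bond. C5-C7, drawn triple on the reactant side, is drawn double on the product side. O2-C8 drops to a single bond. Both reaction energies are taken between the separate, relaxed molecules of the two sides, the reactant side's energy being taken off the product side's; everything here is at B3LYP-D3(BJ)/def2-SVP in the gas phase, the geometries and harmonic frequencies too; in this class two molecules become one; 298.15 K, every species an ideal gas at 1 atm. A correction of +14.8 kcal/mol leads from this step's reaction energy of -53.0 kcal/mol in electronic energy to -38.2 kcal/mol in free energy. By itself the entropy term is +11.5 kcal/mol: of two molecules' translation and rotation only one molecule's is left in the product; the remaining +3.3 kcal/mol of the correction comes from zero-point energy and thermal enthalpy. Taking every class together, over 22,021 computed steps in which two molecules become one, none larger than 28 non-hydrogen atoms, the corrections centre on a median of +18.1 kcal/mol, with four in five between +16.1 kcal/mol and +19.7 kcal/mol; for a similar step of a class not counted here: add 18.1 kcal/mol to its electronic reaction energy; margin 2.0 kcal/mol. The margin is too narrow for some kinds of joining, though, whose correction is only about 15 kcal/mol. Within the class, over 34 counted steps, the correction has its median at +15.9 kcal/mol; +14.8 kcal/mol to +16.7 kcal/mol holds four of five; this step's own correction lies at the lower end of that range. The reaction energy in free energy of a further step of this class is estimated by its electronic reaction energy plus 15.9 kcal/mol, the margin being 1.1 kcal/mol, as far as that range reaches from the median; the margins told here describe the correction's spread, not the reaction energy's accuracy. The coarser rule, worked on this step, gives -34.9 kcal/mol where the calculation has -38.2 kcal/mol: 3.3 kcal/mol apart, outside the coarser rule's margin of 2.0 kcal/mol. By the class's rule the estimate is -53.0 kcal/mol plus 15.9 kcal/mol, or -37.1 kcal/mol: a gap of 1.1 kcal/mol to the computed -38.2 kcal/mol, inside that rule's margin of 1.1 kcal/mol; of the two the class's rule lands nearer.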